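`CC[N+:2](=[CH2:5])[O-:9].FC(F)(F)[C:1]1=[CH:6]CCC1`

What does one exchanged group on the alkene carbon C1 do to the transition state of a ring-forming addition? The trifluoromethyl member is drawn as `CC[N+:2](=[CH2:5])[O-:9].FC(F)(F)[C:1]1=[CH:6]CCC1>>CC[N:2]1[CH2:5][C@:1]2(C(F)(F)F)CCC[C@@H:6]2[O:9]1`, and the nitro member as `CC[N+:2](=[CH2:5])[O-:9].O=[N+]([O-])[C:1]1=[CH:6]CCC1>>CC[N:2]1[CH2:5][C@:1]2([N+](=O)[O-])CCC[C@@H:6]2[O:9]1`. Both start from the same partner, `[CH2:5]=[N+:2]([O-:9])CC`, whose C5 and O9 both stand on N2. In the drawn reaction C5-C1 forms and O9-C6 forms, while C1-C6 and C5-N2 each drop to a single bond. N2, C5, C1, C6 and O9 then make up a new ring of five atoms in the product.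

The exchanged group sits directly on C1, an atom that takes on a new bond, and C6, the other alkene carbon, is its neighbour. That leaves several open questions. What happens to the barrier? Which new bond differs between the members, the one at C1 or the one at C6? Where does charge differ on the reacting atoms? And where does the step end?

What follows is electronic energy at ωB97M-V/def2-TZVP on geometries from B3LYP-D3(BJ)/def2-SVP in the gas phase, with each barrier counted from the separated molecules, wherever nothing else is named. In the calculation, going from the trifluoromethyl member to the nitro member lowers the barrier in electronic energy above the separated molecules at ωB97M-V/def2-TZVP//B3LYP-D3(BJ)/def2-SVP in the gas phase by 4.5 kcal/mol, from 6.8 kcal/mol to 2.3 kcal/mol.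

Now the two transition states. Charges are IAO charges and bond orders are Wiberg bond orders in the IAO basis, at B3LYP-D3(BJ)/def2-SVP. The transition state is early in both members. The question goes to C5-C1, the new bond at C1, and to C5 at its other end. For this bond and this atom, the two members are about the same in the share of its change in bond order that C5-C1 has made and the charge on C5, all at the transition state.

The second new bond closes at the neighbouring carbon. How far has it come in each member? O9-C6 has made 39% of its change in bond order at the transition state of the trifluoromethyl member, and O9-C6 has made 44% of its change in bond order at the transition state of the nitro member. How do the two new bonds stand to each other in the trifluoromethyl member? At the transition state of the trifluoromethyl member, O9-C6 and C5-C1 are about equally far along.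

Turning to the charges, on the carbon that bears the group, the charge on C1 at the transition state of the nitro member, -0.03 e, is more positive than that at the transition state of the trifluoromethyl member, -0.11 e. On its neighbour, the charge on C6 at the transition state of the trifluoromethyl member, -0.05 e, is more negative than that at the transition state of the nitro member, -0.02 e. The oxygen end of the partner shows O9 with a charge of -0.43 e at the transition state of the trifluoromethyl member, beside O9 with a charge of -0.41 e at the transition state of the nitro member.

Where does each path finish? The reaction energy in electronic energy between the separate, relaxed molecules of the two sides at ωB97M-V/def2-TZVP//B3LYP-D3(BJ)/def2-SVP in the gas phase for the trifluoromethyl member, -39.4 kcal/mol, and that for the nitro member, -38.8 kcal/mol, are about the same. The calculation holds a second pair of barriers: the barrier in electronic energy above the separated molecules at B3LYP-D3(BJ)/def2-SVP in the gas phase for the nitro member, -3.0 kcal/mol, is lower than that for the trifluoromethyl member, 0.9 kcal/mol.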